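Start with what you can read off the drawing, `N/N=[C:7](\N)[C:8](N)(O)[C-:9]=[NH2+:2]>>N/N=[C:7](N)/[C:9]([NH2:2])=[C:8](/N)O`: C8 carries an amino group and a hydroxyl group, and its neighbour C7 carries an amino group and a double bond to a nitrogen that bears a further amino group. What changes in this step is this: a carbon-carbon bond forms, a carbon-carbon bond breaks, a carbon-carbon single bond becomes a double bond and a carbon-nitrogen double bond becomes a single bond; the class of this step holds steps that start from one molecule, taken from a public data set and computed anew, that share one pattern of such changes with it. In the steps of one class the same bonds change and the same ones share an atom; the members have at most 10 non-hydrogen atoms. What stands on the other side of C8? That is C9, bound only to C8 and N2, with a formal negative charge on C9, a formal positive charge on N2 and a double bond between the two. The reactant is one open-chain molecule, and its carbons C7, C8 and C9 run in that sequence. Which bonds change? C8-C7 breaks and C7-C9 forms, which carries C7 from C8 over to C9. C9-N2 drops to a single bond, and C8-C9 rises to a double bond. And the reacting atoms at the saddle point? There C7, C8 and C9 form a three-membered ring, with N2 outside it. What is new in the product? It is a neutral open chain with C9 in the middle of the carbons: C9 now bears C7, the amino group N2 and a double bond to C8, and C8 bears its amino and hydroxyl groups on that double bond. Barriers from the minimum at the reactant end of the path, in electronic energy, in the gas phase, on geometries optimised at B3LYP-D3(BJ)/def2-SVP. +2.4 kcal/mol: by so much this step's barrier moves from M06-2X/def2-TZVP, 29.1 kcal/mol, to ωB97M-V/def2-TZVP, 31.5 kcal/mol. The class's own record, 137 steps computed alike: a median move of +2.1 kcal/mol, eight of ten from +1.2 kcal/mol to +2.8 kcal/mol: this step lies inside that span. The barrier at ωB97M-V/def2-TZVP of a next step computed alike is estimated by its barrier at M06-2X/def2-TZVP with the class's median added, give or take 0.9 kcal/mol: of the steps counted, eight of ten or more bear that out. For this step the sum of 29.1 kcal/mol and the median is 31.2 kcal/mol; the barrier at ωB97M-V/def2-TZVP is 31.5 kcal/mol, 0.3 kcal/mol away, within the allowance; without the median the distance is 2.4 kcal/mol. This step belongs to the 137 steps counted.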